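Which number do you mean when you say "the barrier" of this step?

Several numbers, all correct, so let us go slowly and start with the drawing: `C[N+:8](=[CH2:2])[C-:5](C1OCCO1)[CH:6]=[C:9](C)[CH3:10]>>C[N:8]([CH3:2])/[C:5](C1OCCO1)=[CH:6]\[C:9](C)=[CH2:10]`. On the left, N8 carries a methyl group and a formal positive charge, and it is double-bonded to C2, a methylene carbon. Next to N8 sits C5, with the formal negative charge and a dioxolane ring. C5 is joined to C6, a vinyl carbon with one hydrogen, and C6 is double-bonded to C9. C9 carries two methyl groups: one has no label, and the other is C10, which holds H10. On the right, the former H10 sits on C2, and C10 is a methylene end. So H10-C10 breaks and H10-C2 forms. C10-C9 rises to a double bond and C6-C5 rises to a double bond, while C9-C6 drops to a single bond and N8-C2 drops to a single bond.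

The step drawn here, read from left to right, is a [1,6] shift of hydrogen from a methyl group, cis to the dipole on the far carbon of the vinyl group, to the methylene end of a vinyl azomethine ylide, giving an N-methyl-1-aminodiene.

Now for what is open. How high does the saddle point stand above the reactant? Where does it stand once vibrations and temperature enter the energy? What do other levels give on the same geometries? What does a continuum medium do to it?

We need a convention before any number. The setting, unless another is named: electronic energy, ωB97M-V/def2-TZVP//B3LYP-D3(BJ)/def2-SVP, the gas phase, with a barrier measured from the reactant at its lowest located minimum. On that footing the step has a barrier of 9.9 kcal/mol at ωB97M-V/def2-TZVP//B3LYP-D3(BJ)/def2-SVP in the gas phase, in electronic energy, above the reactant at its lowest located minimum.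

Now go through the kinds of energy, one at a time. Adding the zero-point term gives a barrier of 7.8 kcal/mol at ωB97M-V/def2-TZVP//B3LYP-D3(BJ)/def2-SVP in the gas phase, in electronic energy with zero-point energy, above the reactant at its lowest located minimum. Passing to enthalpy, the step has a barrier of 7.1 kcal/mol at ωB97M-V/def2-TZVP//B3LYP-D3(BJ)/def2-SVP in the gas phase, in enthalpy, above the reactant at its lowest located minimum.

The free energy of activation is the Gibbs free energy of the saddle point minus that of the starting minimum, the quantity that transition state theory connects to the rate constant. For this step it comes to a barrier of 8.6 kcal/mol at ωB97M-V/def2-TZVP//B3LYP-D3(BJ)/def2-SVP in the gas phase, in free energy (harmonic, 1 atm), above the reactant at its lowest located minimum. Treating the low modes after Grimme gives a barrier of 8.4 kcal/mol at ωB97M-V/def2-TZVP//B3LYP-D3(BJ)/def2-SVP in the gas phase, in free energy (low modes after Grimme, 1 atm), above the reactant at its lowest located minimum. With the other standard state, the two free energies read a barrier of 8.6 kcal/mol at ωB97M-V/def2-TZVP//B3LYP-D3(BJ)/def2-SVP in the gas phase, in free energy (harmonic, 1 M), above the reactant at its lowest located minimum and a barrier of 8.4 kcal/mol at ωB97M-V/def2-TZVP//B3LYP-D3(BJ)/def2-SVP in the gas phase, in free energy (low modes after Grimme, 1 M), above the reactant at its lowest located minimum.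

Next, hold the geometries and vary the method. With the saddle point and the minima on both sides kept as optimised at B3LYP-D3(BJ)/def2-SVP, the barrier in electronic energy above the reactant at its lowest located minimum in the gas phase comes to 7.2 kcal/mol at B3LYP-D3(BJ)/def2-SVP, 10.2 kcal/mol at M06-2X/def2-TZVP, 5.4 kcal/mol at PBE0-D3(BJ)/def2-SVP, 6.8 kcal/mol at PBE0-D3(BJ)/def2-TZVP and 9.9 kcal/mol at ωB97M-V/def2-TZVP. Taking the geometry's own level as the reference, from B3LYP-D3(BJ)/def2-SVP to M06-2X/def2-TZVP//B3LYP-D3(BJ)/def2-SVP the barrier, counted from the reactant at its lowest located minimum, rises by 3.0 kcal/mol; both barriers are in electronic energy in the gas phase. On the same reference, from B3LYP-D3(BJ)/def2-SVP to PBE0-D3(BJ)/def2-SVP//B3LYP-D3(BJ)/def2-SVP the barrier, counted from the reactant at its lowest located minimum, falls by 1.8 kcal/mol; both barriers are in electronic energy in the gas phase. On that reference again, from B3LYP-D3(BJ)/def2-SVP to PBE0-D3(BJ)/def2-TZVP//B3LYP-D3(BJ)/def2-SVP the barrier, counted from the reactant at its lowest located minimum, moves by 0.4 kcal/mol: the two values count as about the same; both barriers are in electronic energy in the gas phase.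

The continuum media come last. For acetonitrile, at B3LYP-D3(BJ)/def2-SVP, in electronic energy, a conductor-like polarizable continuum model of acetonitrile in place of the gas phase moves the barrier, counted from the reactant at its lowest located minimum, by 0.0 kcal/mol: the two values count as about the same. With its second model, at B3LYP-D3(BJ)/def2-SVP, in electronic energy, the SMD (solvation model based on density) continuum model of acetonitrile in place of the gas phase moves the barrier, counted from the reactant at its lowest located minimum, by 0.3 kcal/mol: the two values count as about the same. For toluene, at B3LYP-D3(BJ)/def2-SVP, in electronic energy, a conductor-like polarizable continuum model of toluene in place of the gas phase moves the barrier, counted from the reactant at its lowest located minimum, by 0.0 kcal/mol: the two values count as about the same. With its second model, at B3LYP-D3(BJ)/def2-SVP, in electronic energy, the SMD (solvation model based on density) continuum model of toluene in place of the gas phase moves the barrier, counted from the reactant at its lowest located minimum, by 0.3 kcal/mol: the two values count as about the same.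

The step leads to `C=C(C)/C=C(/C1OCCO1)N(C)C`. The path has a reaction energy of -20.1 kcal/mol at B3LYP-D3(BJ)/def2-SVP in the gas phase, in electronic energy, between the minima at the two ends of the path. It also has a reaction energy of -24.2 kcal/mol at ωB97M-V/def2-TZVP//B3LYP-D3(BJ)/def2-SVP in the gas phase, in electronic energy, between the minima at the two ends of the path.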